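`[H]/[N:13]=[O+]/[C-:11](C)[C:10]#[N:9]>>C[C:11]1=[C:10]=[N:9][NH:13]O1` is the first reaction and `C[N:12]=[CH2:1].[O:5]=[NH+:3][O-:4]>>C[N:12]1[O:4][NH:3][O:5][CH2:1]1` the second reaction. Between the ring closure of one open-chain molecule and the ring-forming union of an imine with a three-atom oxygen-nitrogen-oxygen partner, which has the higher barrier in electronic energy, which in free energy, and what becomes of the gap between the two on the way from the one kind to the other?

What the drawings show is worth stating precisely, one reaction at a time. The first reaction starts from a single molecule, `[H]/[N:13]=[O+]/[C-:11](C)[C:10]#[N:9]`. Its centre is C11, a carbon drawn with a formal negative charge that carries three substituents: a methyl group, the cyano group made of C10 and N9, and an oxygen drawn with a formal positive charge. That oxygen is drawn with a double bond to N13, and N13 bears one hydrogen. The chain runs from N9 through C10, C11 and the oxygen to N13, five atoms with a nitrogen at either end. One bond forms, N13-N9, and this new bond joins the two nitrogen ends. C11-C10, a single bond in the reactant, rises to a double bond. C10-N9 is drawn triple in the reactant and double in the product. The product `C[C:11]1=[C:10]=[N:9][NH:13]O1` is a ring of five atoms. In it C11, C10 and N9 carry two cumulated double bonds, N13 keeps its hydrogen and is drawn with single bonds to N9 and to the oxygen, and the methyl group is still on C11. New at the end are the ring and the nitrogen-nitrogen bond; gone are the cyano group and the pair of formal charges.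

The second reaction starts from two molecules. One is the imine `C[N:12]=[CH2:1]`, in which the methylene carbon C1 is doubly bonded to N12 and N12 carries a methyl group. The other is `[O:5]=[NH+:3][O-:4]`, a central N3 with one hydrogen and a formal positive charge, drawn with a double bond to O5 and a single bond to O4, the oxygen with the formal negative charge. Two bonds form: C1-O5 forms at the carbon end of the imine, and N12-O4 forms at its nitrogen end. C1-N12 drops to a single bond, and N3-O5 drops to a single bond. The product `C[N:12]1[O:4][NH:3][O:5][CH2:1]1` is a ring of five atoms, running N12, O4, N3, O5, C1, with every ring bond drawn single. The methyl group is still on N12 and the hydrogen still on N3. New at the end are the ring, a carbon-oxygen bond and a nitrogen-oxygen bond; gone are both double bonds and the pair of formal charges.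

Read side by side, the drawings have several things in common. Each reaction ends in a five-membered ring with nitrogen and oxygen in it. Each starts from a pair of opposite formal charges that the product is drawn without. Each has a nitrogen-bound hydrogen that is kept from start to end. In much else the two part ways. The ring of the first reaction holds two double bonds, the ring of the second reaction none. The first reaction has a cyano group to draw on and makes a nitrogen-nitrogen bond; the second reaction has an imine double bond and makes its bonds to oxygen. The two share no molecule. On the count of molecules and on the part of hydrogen, two molecules go into the second reaction, one into the first reaction; in neither is a hydrogen among the atoms whose bonds form or break.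

The first reaction's barriers are counted from the minimum at the reactant end of the path, the second's from the separated molecules; all stand at ωB97M-V/def2-TZVP on geometries from B3LYP-D3(BJ)/def2-SVP in the gas phase. A frequency calculation at B3LYP-D3(BJ)/def2-SVP gives the zero-point and thermal terms; the temperature is 298.15 K. The barrier of the first reaction, kind by kind, in kcal/mol: 27.9 (electronic energy), 27.2 (with zero-point energy), 26.6 (enthalpy), 28.0 (free energy, harmonic, 1 atm), 27.9 (free energy, low modes after Grimme, 1 M). The second reaction's barrier in kcal/mol: electronic energy 39.1; with zero-point energy 41.0; enthalpy 39.8; free energy (harmonic, 1 atm) 52.6; free energy (low modes after Grimme, 1 M) 50.7. At 298.15 K a move of the standard state from 1 atm to 1 M takes 1.9 kcal/mol (RT ln 24.46) off a free-energy barrier where two molecules become one saddle point, as in the second reaction; where one species goes in, as in the first reaction, it changes nothing. Apart from the standard state, the last step moves the first reaction's barrier by about 0.0 and the second's by about 0.0 kcal/mol: the low modes' treatment after Grimme.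

For the open chain that closes on itself, the first reaction's step from enthalpy to free energy (harmonic, 1 atm), +1.4 kcal/mol, lies between the first and the last tenth of the 9,126 reactions from one molecule: median +0.4, first and last tenth -0.7 and +1.7 kcal/mol. Of the imine and its three-atom partner the calculation finds that +12.8 kcal/mol is the second reaction's step from enthalpy to free energy (harmonic, 1 atm); the 2,807 reactions from two molecules have a median of +12.4, with the first tenth at +10.6 and the last at +13.9 kcal/mol: it lies between the two tenths. Side by side, going from enthalpy to free energy (harmonic, 1 atm) moves the second reaction's barrier by +12.8 and the first reaction's by +1.4 kcal/mol: the second reaction's step is the higher by 11.4 kcal/mol. One molecule is still one structure at its saddle point. The first reaction's step from enthalpy to free energy (harmonic, 1 atm), +1.4 kcal/mol, by its parts: 0.0 from translation, +0.2 from rotation, +1.2 kcal/mol from vibrations. Two molecules, imine and partner, are one structure at theirs. Of the second reaction's step of +12.8 kcal/mol from enthalpy to free energy (harmonic, 1 atm), translation gives +10.5, rotation +4.4, the vibrations -2.1 kcal/mol. Sorted by the motion of whole molecules and the motion within them, translation and rotation, the motion of whole molecules, move the second reaction's barrier by +14.9 and the first reaction's by +0.2 kcal/mol: in the second reaction the vibrations give back a part of what the lost motion costs. Across pairs built like the present one, the step from enthalpy to free energy is the higher for the reaction from two molecules, as in 100 of 100 pairs of this kind. Where two molecules must meet, the saddle point has less freedom of motion than the separate molecules; the entropy lost, times the temperature, adds to the free-energy barrier. Back at the opening question, on the chain that closes and the two molecules that join, in electronic energy the second reaction's barrier is the higher by 11.2 kcal/mol, in free energy (low modes after Grimme, 1 M) by 22.8 kcal/mol: the gap has grown by 11.6 kcal/mol.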